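`C[N+:2](C)(C)[N-:1][C:3](=[O:6])[c:5]1ccccc1Cl`

You have three bonds to look for here, C5-N1, C5-C3 and N1-N2, in this reaction: `C[N+:2](C)(C)[N-:1][C:3](=[O:6])[c:5]1ccccc1Cl>>C[N:2](C)C.Clc1cccc[c:5]1[N:1]=[C:3]=[O:6]`. As drawn, from left to right, this step is a Curtius-type rearrangement of an N-acyl aminimide, the carbon group passing from the acyl carbon to nitrogen as the tertiary amine leaves. What do you start from? The reactant `C[N+:2](C)(C)[N-:1][C:3](=[O:6])[c:5]1ccccc1Cl` is one neutral molecule with two formal charges on neighbouring nitrogens: N2 carries the plus charge and three methyl groups, and N1 carries the minus charge. N1 has two neighbours, N2 and the carbonyl carbon C3. C3 holds O6 by a double bond and is tied to C5, a carbon of a benzene ring. Where is the chlorine? On the ring carbon directly beside C5. Which bonds are lost? N1-N2 breaks and C5-C3 breaks. Which bonds are new? C5-N1 forms, and C3-N1 rises to a double bond. You end with two neutral molecules. One is trimethylamine, `C[N:2](C)C`, in which N2 now has no formal charge. The other is the aryl isocyanate `[O:6]=[C:3]=[N:1][c:5]1ccccc1Cl`: C5 now bears N1, and C3 stands between N1 and O6 with a double bond to each. On geometries from B3LYP-D3(BJ)/def2-SVP throughout: electronic energies in the gas phase, with barriers from the reactant at its lowest located minimum. From B3LYP-D3(BJ)/def2-SVP to B3LYP-D3(BJ)/def2-TZVP this step's barrier goes from 30.3 kcal/mol to 28.3 kcal/mol: by -2.0 kcal/mol. The median move among 33 steps of its class computed alike is -2.8 kcal/mol; eight of ten are found in the span from -3.2 kcal/mol to -2.4 kcal/mol: this step lies over the upper end of that span. For a next step of this class computed alike, add the class's median to its barrier at B3LYP-D3(BJ)/def2-SVP and allow 0.4 kcal/mol either way for the barrier at B3LYP-D3(BJ)/def2-TZVP: of the steps counted, eight of ten or more bear that out. With nothing added this step's barriers at B3LYP-D3(BJ)/def2-SVP and at B3LYP-D3(BJ)/def2-TZVP lie 2.0 kcal/mol apart; the sum with the median is 27.5 kcal/mol, 0.8 kcal/mol the distance left: outside the allowance. This step belongs to the 33 steps counted.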